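`CC(C)c1ccc(-[c:5]2[n:3][s:8][c:1](=O)[o:2]2)cc1`

Notes to self on this one. C5 carries the aryl group, a benzene ring with an isopropyl group para to the point of attachment, and C1 carries the exocyclic carbonyl oxygen. Those are the two substituents on the heterocycle: N3, S8 and O2 bear nothing outside the ring. Going round, N3 is bonded to C5 and S8, S8 to N3 and C1, and O2 to C1 and C5, so the ring has five atoms.

The step as drawn is `CC(C)c1ccc(-[c:5]2[n:3][s:8][c:1](=O)[o:2]2)cc1>>CC(C)c1ccc([C:5]#[N+:3][S-:8])cc1.O=[C:1]=[O:2]`.

One molecule gives two, and nothing comes in from outside. Now trace the atoms across the arrow. Carbon dioxide takes C1, O2 and the carbonyl oxygen. The other fragment keeps the aryl group on C5 and is a nitrile sulfide: a chain of C5, N3 and S8, with a triple bond between C5 and N3, a formal positive charge on N3 and a formal negative charge on S8. The reactant and carbon dioxide carry no formal charges.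

So the ring is cut at two places: C5-O2 breaks and S8-C1 breaks. C1-O2 rises to a double bond, and C5-N3 gains bond order. The nitrogen-sulfur bond stays in place as drawn. The aryl ring and the isopropyl group carry no labels, and no bond to hydrogen changes anywhere. How high is the saddle point between the ring and the two fragments?

Energies are electronic, at B3LYP-D3(BJ)/def2-SVP; the barrier is counted from the minimum at the reactant end of the path; each number in a solvent rests on single points at the gas-phase geometries and is set against the gas phase; 0.5 kcal/mol or less counts as about the same.

The calculation gives this fragmentation a barrier of 33.5 kcal/mol in the gas phase.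

In acetonitrile the conductor-like model lowers the barrier by 1.3 kcal/mol and SMD lowers it by 1.6 kcal/mol.

In toluene the conductor-like model lowers the barrier by 0.7 kcal/mol and SMD lowers it by 1.0 kcal/mol.

Acetonitrile leaves the barrier 0.6 kcal/mol below where toluene leaves it, both in the conductor-like model.

The charges are IAO charges.

The labelled atoms are C5, N3, S8, C1 and O2, the ring atoms of the reactant as drawn; C5-O2 and S8-C1 break there, and C5-N3 and C1-O2 gain bond order.

The labelled atoms bear 0.20 e less charge, whatever its sign, at the transition state than at the reactant end of the path.

Of every 100 steps computed alike whose labelled atoms bear over 0.10 e less charge, signs aside, at the transition state, acetonitrile in the conductor-like model lowers the barrier in 31, leaves it about the same in 35 and raises it in 34: this step is one of the 31 with the lower barrier; in SMD acetonitrile lowers this step's barrier. On the same geometries the more reliable ωB97M-V/def2-TZVP gives this step a gas-phase barrier of 41.0 kcal/mol.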